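Student: Looking at `COc1ccc(/[CH:6]=[CH:3]/[CH2:9][Se@@:1](C)=[O:7])cc1>>COc1ccc([C@H:6]([CH:3]=[CH2:9])[O:7][Se:1]C)cc1`, which bonds change, and between which atoms?

Tutor: C6-O7 has to form and C9-Se1 has to break. The step drawn here, read from left to right, is a [2,3]-sigmatropic rearrangement of an allylic sulfoxide or selenoxide (the Mislow-Evans type). The reactant has three groups on Se1: a methyl group, the doubly bonded oxygen O7 and the methylene carbon C9. C9 is joined to C3, and a trans double bond links C3 to C6. C6 carries one hydrogen and a para-methoxyphenyl ring. Se1 is a stereocentre in the reactant as drawn. In the product, Se1 bears the methyl group and O7, and O7 bridges Se1 and C6. C6 is now the stereocentre, with four different partners: O7, C3, the hydrogen and the aryl ring. C3-C9 rises to a double bond, which makes C9 the terminal methylene end of a vinyl group. C6-C3 drops to a single bond, and Se1-O7 drops to a single bond as well. At the saddle point, the reacting atoms form a ring of five atoms.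

The barriers told here are electronic energies, all at B3LYP-D3(BJ)/def2-SVP; every structure stays as optimised in the gas phase; a solvent model changes the energy alone; as its zero a barrier has the reactant at its lowest located minimum. This step's barrier is 9.1 kcal/mol in the gas phase and 11.8 kcal/mol in a conductor-like polarizable continuum model of acetonitrile, and the shift is +2.7 kcal/mol. Taking the 157 counted steps of the class together, the shift of the barrier has +2.8 kcal/mol as its median and +1.9 kcal/mol to +3.4 kcal/mol as the span of eight in ten; this step belongs to those counted and lies within that span. If a further step of this class is in question, add 2.8 kcal/mol to the value in the gas phase, and the result estimates that step's barrier in the conductor-like model of acetonitrile, in most cases within 0.9 kcal/mol, the farthest that the span runs from its median; the margin is on the shift alone, not on how true the continuum model is. For the step at hand, 9.1 kcal/mol plus 2.8 kcal/mol gives 11.9 kcal/mol; computed in the conductor-like model of acetonitrile, the barrier is 11.8 kcal/mol, a distance of 0.1 kcal/mol, inside the margin; without the 2.8 kcal/mol of the rule the gap is 2.7 kcal/mol.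

How often such an estimate holds was counted on some computed cases of the class; for further cases it may hold less often.

B3LYP-D3(BJ)/def2-SVP puts this step's gas-phase barrier too low: on the same geometries ωB97M-V/def2-TZVP gives 18.2 kcal/mol.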